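The azomethine ylide `C/[N+:4]([CH2-:6])=[CH:1]\C` offers three reacting atoms in a row: C1, N4 and C6. C1 bears a methyl group and one hydrogen, C6 is a bare methylene end, and N4 carries a methyl group of its own. As drawn, the formal plus charge stands on N4, the formal minus charge stands on C6, and C1-N4 is a double bond. The alkyne `C[C:8]#[C:7]c1ccco1` holds a methyl group on C8 and, on C7, a furan ring joined through its carbon next to oxygen. Neither alkyne carbon bears hydrogen. Two orientations are open, and each closes a five-membered ring. Path 2 is drawn as `C/[N+:4]([CH2-:6])=[CH:1]\C.C[C:8]#[C:7]c1ccco1>>C[N:4]1[CH2:6][C:8](C)=[C:7](c2ccco2)[C@H:1]1C`: C1-C7 and C6-C8 form. Path 1 is drawn as `C/[N+:4]([CH2-:6])=[CH:1]\C.C[C:8]#[C:7]c1ccco1>>C[N:4]1[CH2:6][C:7](c2ccco2)=[C:8](C)[C@@H:1]1C`: C1-C8 and C6-C7 form. In both drawings C1-N4 drops to a single bond and the triple bond C7-C8 drops to a double bond. In the product of path 2, C7 with its furan ring is bonded to C1, and C8 with its methyl group is bonded to C6. In the product of path 1, C7 with its furan ring is bonded to C6, and C8 with its methyl group is bonded to C1.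

The forecaster reasoned that C6 would be the more nucleophilic end of the ylide. It thought that the methyl group on C1 would leave that end less reactive. The forecaster reasoned that the furan ring would take up developing electron density on C7, and that a nucleophile should therefore attack C8. The forecaster argued that path 1 would put the developing charge on a methyl-bearing carbon with no such relief. The forecaster judged that the placement of the methyl and furyl groups would hardly tell the two paths apart. The forecaster reasoned that the furyl group would direct only moderately and that the alkyne would not be strongly polarized; the forecaster thought that this would limit the gap. The forecaster expected that the matching of C6 with C8 would give path 2 the lower barrier. Unless the sentence names something else, read every energy as electronic energy at ωB97M-V/def2-TZVP on geometries from B3LYP-D3(BJ)/def2-SVP in the gas phase and every barrier as measured from the separated molecules. The blind forecast that path 2 would have the lower barrier holds: the barrier in electronic energy above the separated molecules at ωB97M-V/def2-TZVP//B3LYP-D3(BJ)/def2-SVP in the gas phase on path 1, -1.2 kcal/mol, is higher than that on path 2, -2.8 kcal/mol. As for the size of the separation, the blind forecast of 1.5 kcal/mol for the gap by which path 2 would lie below the other, both barriers taken in electronic energy above the separated molecules at ωB97M-V/def2-TZVP//B3LYP-D3(BJ)/def2-SVP in the gas phase, came out 0.1 kcal/mol too small, which counts as a hit.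

Path 2 is favoured over path 1, of the paths computed, and the barrier in electronic energy above the separated molecules at ωB97M-V/def2-TZVP//B3LYP-D3(BJ)/def2-SVP in the gas phase of path 2 lies 1.6 kcal/mol below that of path 1. The barrier in electronic energy above the separated molecules at B3LYP-D3(BJ)/def2-SVP in the gas phase on path 1, -3.6 kcal/mol, is higher than that on path 2, -5.6 kcal/mol. For the finished rings, the reaction energy in electronic energy between the separate, relaxed molecules of the two sides at ωB97M-V/def2-TZVP//B3LYP-D3(BJ)/def2-SVP in the gas phase on path 1, -92.8 kcal/mol, is lower than that on path 2, -91.6 kcal/mol.

The two saddle points come next, by their bonding and their charges. Charges are IAO charges and bond orders are Wiberg bond orders in the IAO basis, at B3LYP-D3(BJ)/def2-SVP. The transition state is early in both paths, and the mean share of their change in bond order that the two forming bonds have made at the transition state of path 1, 15%, and that at the transition state of path 2, 15%, are about the same. The two saddle points part in the balance of the forming bonds: the synchronicity at the transition state of path 2, 0.75, is smaller than that at the transition state of path 1, 0.92, and C1-C8 and C6-C7 are about equally far along at the transition state of path 1. The methylene carbon shows -0.31 e on C6 at the transition state of path 1 and -0.33 e on C6 at the transition state of path 2. The alkyne carbons on path 1 show -0.11 e on C7 at the transition state of path 1 and -0.05 e on C8. Those on path 2 show -0.12 e on C7 at the transition state of path 2 and -0.03 e on C8. At the methyl-bearing end of the ylide, the charge on C1 at the transition state of path 2, -0.12 e, is more positive than that at the transition state of path 1, -0.16 e. Does the charge on C1 at the transition state go along with the barrier here? In this pair the lower barrier in electronic energy above the separated molecules at ωB97M-V/def2-TZVP//B3LYP-D3(BJ)/def2-SVP in the gas phase goes with the less negative charge on C1 at the transition state.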